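`C[C:2](C)=[N+:4]=[N-:6].C[C:7](C1CCC1)=[CH2:1]`

Two methyl groups sit on C2, at the carbon end of the chain C2, N4, N6, while a methyl group and a cyclobutyl ring sit on C7, right next to the methylene end C1: `C[C:2](C)=[N+:4]=[N-:6].C[C:7](C1CCC1)=[CH2:1]>>C[C:2]1(C)[N:4]=[N:6][C@@:7](C)(C2CCC2)[CH2:1]1`.

The step drawn here, read from left to right, is a 1,3-dipolar cycloaddition of a diazo compound to an alkene.

Partner A is `C[C:2](C)=[N+:4]=[N-:6]`, which bears C2, N4 and N6, and partner B is `[CH2:1]=[C:7](C)C1CCC1`, which bears C1 and C7.

Which bonds have to change? C2-C1 and N6-C7 must form. C2-N4 drops to a single bond, and C1-C7 drops to a single bond. The drawn product holds a ring of five atoms. The methyl groups and the cyclobutyl ring stay where they are, on C2 and C7.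

What would one expect from these structures alone? The forecaster reasoned that C2 would be the nucleophilic end of the dipole and that N6 would be the weaker end. It expected C2 to approach the open end C1 with ease. The forecaster judged that N6-C7 would stay long because the nitrogen-carbon interaction would be weak and C7 would become a quaternary center. The forecaster thought that C2-C1 should be clearly the more advanced bond. It reasoned that an alkene with no electron-withdrawing activation would raise the free energy cost. It expected the lost freedom of two molecules to raise that cost as well.

How long are the forming bonds at the transition state? The optimised structure has 2.26 Å for C2-C1 and 2.31 Å for N6-C7 at the transition state. Its vibrations include a single imaginary frequency of 441i cm-1.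

The blind forecast of 2.20 Å for C2-C1 at the transition state came out 0.06 Å too short, which counts as a hit.

The forecast of 2.72 Å for N6-C7 came out 0.41 Å too long.

By bond order is meant the Wiberg bond order in the IAO basis, by charge the IAO charge, at B3LYP-D3(BJ)/def2-SVP.

How far has each forming bond come? In the calculation, C2-C1 stands at 33% of its change in bond order at the transition state, and N6-C7 stands at 27% of its change in bond order. On average the two forming bonds stand at 30% of their change in bond order, and the transition state is early. The saddle point also shows C2-N4 with a bond order of 1.26 at the transition state, C1-C7 with a bond order of 1.57 and N4-N6 with a bond order of 2.25. Along the path the bonds change in one stage.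

The blind forecast that C2-C1 would be further along than N6-C7 at the transition state has the numbers leaning its way: they put C2-C1 ahead, though not by enough on every measure for a firm call.

Which partner gives electrons at this point? Partner A has given up 0.08 e of charge at the transition state, and partner B has taken up 0.08 e of charge at the transition state.

What does it cost to bend each partner into its shape at the saddle point? Energies come in here, and unless something else is named, an energy here is a free energy (low modes after Grimme, 1 M) at ωB97M-V/def2-TZVP on geometries from B3LYP-D3(BJ)/def2-SVP in the gas phase and a barrier is counted from the separated molecules. The electronic distortion energy of partner B at B3LYP-D3(BJ)/def2-SVP in the gas phase, 7.1 kcal/mol, is smaller than that of partner A, 17.7 kcal/mol. Once the two meet, the calculation finds an electronic interaction energy of -15.5 kcal/mol between the two distorted partners at the transition state at B3LYP-D3(BJ)/def2-SVP in the gas phase.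

How high is the climb? The computed answer is a barrier of 25.5 kcal/mol at ωB97M-V/def2-TZVP//B3LYP-D3(BJ)/def2-SVP in the gas phase, in free energy (low modes after Grimme, 1 M), above the separated molecules.

The blind forecast of 29.0 kcal/mol for the barrier in free energy (low modes after Grimme, 1 M) above the separated molecules at ωB97M-V/def2-TZVP//B3LYP-D3(BJ)/def2-SVP in the gas phase came out 3.5 kcal/mol too high.

Where does the step end? It ends in `CC1(C)C[C@](C)(C2CCC2)N=N1`, with a reaction energy of -27.8 kcal/mol at ωB97M-V/def2-TZVP//B3LYP-D3(BJ)/def2-SVP in the gas phase, in free energy (low modes after Grimme, 1 M), between the separate, relaxed molecules of the two sides.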